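The reactant `C[C:4](=[S:9])[O:2][c:7]1cccc(C2OCCO2)c1` carries a methyl group on C4, and C4 is double-bonded to S9 and single-bonded to O2. O2 leads on to C7, a carbon of a benzene ring. Two ring bonds away from C7, that benzene ring bears a five-membered ring holding two oxygen atoms. S9 stands three bonds from C7, by way of C4 and O2. The step as a whole is drawn as `C[C:4](=[S:9])[O:2][c:7]1cccc(C2OCCO2)c1>>C[C:4]([S:9][c:7]1cccc(C2OCCO2)c1)=[O:2]`.

The step drawn here, read from left to right, is a 1,3 shift of an aryl group from oxygen to sulfur in O-aryl thiono compounds.

Which bonds change? The new bond is C7-S9, and C7-O2 breaks. O2-C4 rises to a double bond, and C4-S9 drops to a single bond. The methyl group and the five-membered ring stay as drawn.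

That leaves the energy, and one saddle point can carry several numbers. How high is the barrier? From which zero is it counted? How far does it move with the level of theory on fixed geometries, and how far with a continuum medium?

The height needs a convention. Unless something else is named, barriers are counted from the reactant at its lowest located minimum and given in electronic energy, in the gas phase, at ωB97M-V/def2-TZVP//B3LYP-D3(BJ)/def2-SVP. On that count the step faces a 44.4 kcal/mol barrier above the reactant at its lowest located minimum, in electronic energy at ωB97M-V/def2-TZVP//B3LYP-D3(BJ)/def2-SVP in the gas phase.

A single molecule reacts here, with no second partner. The path still offers a starting point of its own, the minimum at its reactant end. Counted from there, the step has a 44.4 kcal/mol barrier above the minimum at the reactant end of the path, in electronic energy at ωB97M-V/def2-TZVP//B3LYP-D3(BJ)/def2-SVP in the gas phase.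

What happens when the structures stay and the method changes? Level after level on the same structures (the saddle point and the minima on both sides, from B3LYP-D3(BJ)/def2-SVP), the barrier in electronic energy above the reactant at its lowest located minimum in the gas phase reads 42.7 kcal/mol at B3LYP-D3(BJ)/def2-SVP, 41.7 kcal/mol at B3LYP/6-31G(d), 48.3 kcal/mol at M06-2X/6-31G(d), 47.1 kcal/mol at M06-2X/def2-TZVP and 44.4 kcal/mol at ωB97M-V/def2-TZVP.

Each of these can be set against the level that produced the geometries. In electronic energy in the gas phase, the change from B3LYP-D3(BJ)/def2-SVP to B3LYP/6-31G(d)//B3LYP-D3(BJ)/def2-SVP moves the barrier, counted from the reactant at its lowest located minimum, by 1.0 kcal/mol: the two values count as about the same. Next in line, in electronic energy in the gas phase, the change from B3LYP-D3(BJ)/def2-SVP to M06-2X/6-31G(d)//B3LYP-D3(BJ)/def2-SVP raises the barrier, counted from the reactant at its lowest located minimum, by 5.6 kcal/mol. The third comparison runs the same way: in electronic energy in the gas phase, the change from B3LYP-D3(BJ)/def2-SVP to M06-2X/def2-TZVP//B3LYP-D3(BJ)/def2-SVP raises the barrier, counted from the reactant at its lowest located minimum, by 4.4 kcal/mol.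

What does a surrounding medium do? Two media are at hand, each in two continuum models. Going from the gas phase to a conductor-like polarizable continuum model of acetonitrile at B3LYP-D3(BJ)/def2-SVP, in electronic energy, moves the barrier, counted from the reactant at its lowest located minimum, by 0.4 kcal/mol: the two values count as about the same. With the second model, going from the gas phase to the SMD (solvation model based on density) continuum model of acetonitrile at B3LYP-D3(BJ)/def2-SVP, in electronic energy, moves the barrier, counted from the reactant at its lowest located minimum, by 0.7 kcal/mol: the two values count as about the same. The other medium comes next. Going from the gas phase to a conductor-like polarizable continuum model of toluene at B3LYP-D3(BJ)/def2-SVP, in electronic energy, moves the barrier, counted from the reactant at its lowest located minimum, by 0.3 kcal/mol: the two values count as about the same. With its second model, going from the gas phase to the SMD (solvation model based on density) continuum model of toluene at B3LYP-D3(BJ)/def2-SVP, in electronic energy, moves the barrier, counted from the reactant at its lowest located minimum, by 0.4 kcal/mol: the two values count as about the same.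

Where does the step lead? It ends at the product `C[C:4](=[O:2])[S:9][c:7]1cccc(C2OCCO2)c1`, with O2 double-bonded to C4 and S9 on the ring.

The step has a reaction energy that comes to -11.2 kcal/mol between the minima at the two ends of the path, in electronic energy at ωB97M-V/def2-TZVP//B3LYP-D3(BJ)/def2-SVP in the gas phase.

The path shows a reaction energy that comes to -9.9 kcal/mol between the minima at the two ends of the path, in electronic energy at B3LYP-D3(BJ)/def2-SVP in the gas phase.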